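Let us begin with what the board shows. On the left stands `COC(=O)[CH:1]=[N+:7]=[N-:4]`: a chain of three atoms, C1, N7 and N4, with the ester group and one hydrogen on C1 and no group on the terminal nitrogen N4. Beside it stands `CC(C)[C:6]#[CH:8]`, a terminal alkyne with the isopropyl group on C6 and a hydrogen on C8.

The two alkyne carbons differ, so the chain can join them in two ways. In the first way, drawn as `COC(=O)[CH:1]=[N+:7]=[N-:4].CC(C)[C:6]#[CH:8]>>COC(=O)[C@@H:1]1[N:7]=[N:4][C:6](C(C)C)=[CH:8]1`, C1-C8 forms and N4-C6 forms. The carbon carrying the isopropyl group ends up bonded to nitrogen, and we call this the substituted carbon at nitrogen path. In the second way, drawn as `COC(=O)[CH:1]=[N+:7]=[N-:4].CC(C)[C:6]#[CH:8]>>COC(=O)[C@@H:1]1[N:7]=[N:4][CH:8]=[C:6]1C(C)C`, C1-C6 forms and N4-C8 forms. Now the carbon carrying the isopropyl group ends up bonded to carbon, and this is the substituted carbon at carbon path. Each product is a ring of five atoms, with the ester group still on C1. On each path C1-N7 drops to a single bond, and C6-C8 drops from a triple to a double bond.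

Which way should the pair go? Before any number, we hear what a forecaster would say from the structures alone. The forecaster reasoned that the ester group on C1 would lower the orbitals of the dipole. It reasoned that the filled orbital of the dipole would be largest at C1 and would meet the empty orbital of the alkyne. The forecaster thought that both frontier orbitals of the alkyne would have their larger lobe on C8. The forecaster reasoned that pairing C1 with C8 and N4 with C6 would join the large lobes on both ends. The forecaster argued that the isopropyl group and the ester group would be forced toward each other if C1 bonded to C6. The isopropyl group should face a bare nitrogen in the other pairing, and the ester group should face only the hydrogen on C8. The forecaster expected that the substituted carbon at nitrogen path would have the lower barrier.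

Unless the sentence names something else, read every energy as electronic energy at ωB97M-V/def2-TZVP on geometries from B3LYP-D3(BJ)/def2-SVP in the gas phase and every barrier as measured from the separated molecules. The blind forecast that the substituted carbon at nitrogen path would have the lower barrier does not hold: the barrier in electronic energy above the separated molecules at ωB97M-V/def2-TZVP//B3LYP-D3(BJ)/def2-SVP in the gas phase on the substituted carbon at carbon path, 20.0 kcal/mol, and that on the substituted carbon at nitrogen path, 19.1 kcal/mol, are about the same.

Now we walk each path to its transition state. On each path the reacting atoms form a ring of five atoms, and the transition state is s-trans, with the oxygen of the non-reacting carbonyl group on the side of its bond to C1 away from the double bond C1-N7. To follow the forming bonds we need one yardstick: by bond order is meant the Wiberg bond order in the IAO basis, at B3LYP-D3(BJ)/def2-SVP.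

Take the first path from our drawing. There C1-C8 has covered 31% of the way to its product bond order at the transition state of the substituted carbon at nitrogen path, and N4-C6 has covered 25% of the way to its product bond order. Turn now to the second path and its own pair of bonds. Here C1-C6 has covered 30% of the way to its product bond order at the transition state of the substituted carbon at carbon path, and N4-C8 has covered 29% of the way to its product bond order. C1-C6 and N4-C8 are about equally far along at the transition state of the substituted carbon at carbon path.

Placed side by side on the board, the barrier in electronic energy above the separated molecules at ωB97M-V/def2-TZVP//B3LYP-D3(BJ)/def2-SVP in the gas phase of the substituted carbon at nitrogen path and that of the substituted carbon at carbon path lie 0.9 kcal/mol apart, which counts as about the same. The substituted carbon at nitrogen path and the substituted carbon at carbon path lie too close to name a winner.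

What of the transition states themselves? As to the share of bond change, the mean share of their change in bond order that the two forming bonds have made at the transition state of the substituted carbon at carbon path, 29%, and that at the transition state of the substituted carbon at nitrogen path, 28%, are about the same. On their place along the path, the transition state is early in both paths. And the balance between the forming bonds on each path? The synchronicity at the transition state of the substituted carbon at nitrogen path, 0.90, is smaller than that at the transition state of the substituted carbon at carbon path, 0.98.

Over on the product side of the board, the reaction energy in electronic energy between the separate, relaxed molecules of the two sides at ωB97M-V/def2-TZVP//B3LYP-D3(BJ)/def2-SVP in the gas phase on the substituted carbon at carbon path, -48.1 kcal/mol, and that on the substituted carbon at nitrogen path, -49.0 kcal/mol, are about the same. To finish, a second pair of barriers goes on the board, and the barrier in electronic energy above the separated molecules at B3LYP-D3(BJ)/def2-SVP in the gas phase on the substituted carbon at carbon path, 15.4 kcal/mol, and that on the substituted carbon at nitrogen path, 15.3 kcal/mol, are about the same.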